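`C[C:3](=[O:5])[N-:2][N+:4]#[C:9]C(F)F`

A methyl group sits on C3 and a difluoromethyl group on C9 in the step as drawn, `C[C:3](=[O:5])[N-:2][N+:4]#[C:9]C(F)F>>C[c:3]1[o:5][c:9](C(F)F)[n:4][n:2]1`. The step drawn here, read from left to right, is a ring closure of an N-acyl nitrile imine to a 1,3,4-oxadiazole. On the left stands the nitrile imine `C[C:3](=[O:5])[N-:2][N+:4]#[C:9]C(F)F`, an open chain. In it, C3 carries a double bond to O5 and is joined to N2, which bears the formal negative charge. N2 is joined to N4, which bears the formal positive charge and is triply bonded to C9. On the right stands the oxadiazole `C[c:3]1[n:2][n:4][c:9](C(F)F)[o:5]1`, a five-membered ring with no formal charge. Its ring atoms run in the order C3, O5, C9, N4, N2. One bond is new on the product side, C9-O5, and it closes the ring; none is gone. N2-C3 rises to a double bond, C3-O5 drops to a single bond, and C9-N4, triple in the chain, is a double bond in the ring. The comparison is of electronic energies in the gas phase; the two levels differ in how the energy is computed, not in the structures: the geometries are those of B3LYP-D3(BJ)/def2-SVP; reaction energies are differences between the reactant and the product, each at its lowest located minimum. For this step the calculation gives a reaction energy of -36.6 kcal/mol at B3LYP-D3(BJ)/def2-SVP and of -47.0 kcal/mol at ωB97M-V/def2-TZVP; that is a shift of -10.4 kcal/mol. Over 134 counted steps of this class, the median shift is -8.9 kcal/mol and eight of ten fall between -9.7 kcal/mol and -8.1 kcal/mol; this step is among those counted and lies under that span. With a further step of this class in hand, the estimate of the reaction energy at ωB97M-V/def2-TZVP is the value at B3LYP-D3(BJ)/def2-SVP less 8.9 kcal/mol, with a margin of 0.8 kcal/mol, as far as that span reaches from the median; the margin tells how well the one level can stand in for the other in this class, not how accurate either is. Worked on this step, -36.6 kcal/mol less 8.9 kcal/mol makes -45.5 kcal/mol, against -47.0 kcal/mol at ωB97M-V/def2-TZVP, a gap of 1.5 kcal/mol, outside the margin.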